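The bonds to be made and broken carry their atom labels in the reaction as drawn: `C[S:3]C1CC1.C1CC1[C:6](=[O:7])[O:8][OH:1]>>C[S@@:3](C1CC1)=[O:1].C1CC1[C:6]([OH:7])=[O:8]`. The step drawn here, read from left to right, is an oxidation of a sulfide or thiophene at sulfur by a peracid. S3-O1 and H1-O7 are the two bonds that form; O1-H1 and O1-O8 are the two that break. On the left stand two molecules. The sulfide `C[S:3]C1CC1` has S3 as its only heteroatom, uncharged, bearing a methyl group and a cyclopropyl group and with no bond to oxygen. The peracid `[O:7]=[C:6]([O:8][OH:1])C1CC1` carries a second cyclopropyl group on C6, and C6 also holds the doubly bonded O7 and the singly bonded O8. From O8 the chain runs on to O1, and O1 carries H1, so the peroxide link O1-O8 ends in a hydroxyl group. Each molecule has one three-membered carbon ring, and no bond of either ring changes. O1 is the oxygen transferred to sulfur. H1 moves to O7, the carbonyl oxygen of the peracid. At C6 the two oxygens trade roles: O8-C6 rises to a double bond, and C6-O7 drops to a single bond. The right side holds the sulfoxide `C[S@:3](=[O:1])C1CC1`, drawn with a defined configuration at S3, which bears O1, a methyl group and a cyclopropyl group, and the carboxylic acid `[O:8]=[C:6]([OH:7])C1CC1`, whose hydroxyl hydrogen is the former H1 on O7. On geometries from B3LYP-D3(BJ)/def2-SVP throughout: electronic energies in the gas phase, with barriers from the complex of the two partners. From the separated molecules this step's barrier at B3LYP-D3(BJ)/def2-SVP reads 1.5 kcal/mol; they first bind to a complex 10.2 kcal/mol below them, and from that complex the barriers here are counted. The depth of the complex is no sharp number here: in a double-zeta basis close partners borrow each other's basis functions, and that lowers both the complex and the transition state by a few kcal/mol against the separated molecules. This step's barrier reads 11.7 kcal/mol at B3LYP-D3(BJ)/def2-SVP and 19.7 kcal/mol at ωB97M-V/def2-TZVP, a move by +8.0 kcal/mol. Among the 75 steps of its class computed alike the median move is +6.7 kcal/mol; between +6.0 kcal/mol and +8.0 kcal/mol lie eight of ten: this step lies at the upper edge of that span. A next step of this class computed alike: its barrier at B3LYP-D3(BJ)/def2-SVP plus the class's median, give or take 1.3 kcal/mol, is what to expect at ωB97M-V/def2-TZVP: it held in eight of ten or more of these steps. For this step too the sum came within the allowance: 18.4 kcal/mol, 1.3 kcal/mol from its barrier at ωB97M-V/def2-TZVP; with nothing added the two barriers lie 8.0 kcal/mol apart; this step is itself among the 75 steps counted.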